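`C[N:7]=[N+:8]=[N-:2].C/[CH:4]=[CH:1]\[N+](=O)[O-]>>C[N:7]1[N:8]=[N:2][C@H:1]([N+](=O)[O-])[C@@H:4]1C`

`C[N:7]=[N+:8]=[N-:2].CCC(=O)/[CH:1]=[CH:4]\C>>CCC(=O)[C@@H:1]1[N:2]=[N:8][N:7](C)[C@@H:4]1C`

Read from left to right, both reactions drawn here are of one class: each is a 1,3-dipolar cycloaddition of an azide to an alkene.

Same in both: methyl azide, a chain of three nitrogens with the methyl group on N7, N8 in the middle with a formal plus charge, and N2 at the end with a formal minus charge. The alkene frame is shared as well: a C4-C1 double bond, a methyl group on C4, and, cis to it as drawn, one other group on C1. The bond changes are also common to both. N7-C4 forms and N2-C1 forms, joining the two ends of the azide to the two alkene carbons. The C4-C1 double bond drops to a single bond, and N7-N8 drops to a single bond. No bond is drawn as breaking.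

The one change is the group on C1. The nitro member has a nitro group there, bonded through its nitrogen. The propanoyl member has a propanoyl group there, bonded through its carbonyl carbon, with an ethyl chain on the far side of the carbonyl. Either way, the group sits directly on an atom that gains a bond.

Each product is a triazoline: a five-membered ring of N7, N8, N2, C1 and C4, with a double bond between N8 and N2 and methyl groups on N7 and C4.

For either member a barrier is the height above the separated molecules; no structure is optimised anew for either level: the geometries are those of B3LYP-D3(BJ)/def2-SVP; which barrier is the lower is said only for gaps over 1.0 kcal/mol; the barriers are told in electronic energy, in the gas phase.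

The barriers at B3LYP/def2-SVP are 18.5 kcal/mol for the nitro member and 17.9 kcal/mol for the propanoyl member: the two lie 0.6 kcal/mol apart, too close to call.

At B3LYP-D3(BJ)/def2-SVP one finds a barrier of 11.6 kcal/mol for the nitro member and of 10.3 kcal/mol for the propanoyl member; between the two lies a gap of 1.3 kcal/mol, the propanoyl member being the lower.

From B3LYP/def2-SVP to B3LYP-D3(BJ)/def2-SVP the nitro member's barrier moves by -6.9 kcal/mol and the propanoyl member's by -7.6 kcal/mol; the gap, the propanoyl member's barrier less the nitro member's, goes from -0.6 kcal/mol to -1.3 kcal/mol: a move of 0.7 kcal/mol.

Over 490 counted pairs, made of 505 reactions of this class, barriers move by 7.5 kcal/mol in the median, gaps by 0.6 kcal/mol, each taken without its sign; in eight of ten pairs the gap moves by 1.3 kcal/mol at most; among the 267 pairs with a called gap at B3LYP/def2-SVP the order is the same at B3LYP-D3(BJ)/def2-SVP for 218, the other way round for 1 and too close to call for 48; the count holds this pair too.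

When a further pair of the class is taken up, what the gap is at B3LYP/def2-SVP serves as the estimate at B3LYP-D3(BJ)/def2-SVP, and 1.3 kcal/mol is what eight of ten keep within; a single barrier is another matter: its median move, 7.5 kcal/mol, is at least twice the gap's, 0.6 kcal/mol; none of these numbers says how accurate either level is.

This pair's own move of the gap, 0.7 kcal/mol, lies within the 1.3 kcal/mol of eight in ten; at B3LYP/def2-SVP the two are too close to call; at B3LYP-D3(BJ)/def2-SVP the propanoyl member has the lower barrier.

How often such an estimate holds was counted on some computed cases of the class; for further cases it may hold less often.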